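Two bonds have to be made in `CO[c:1]1o[cH:2][cH:7][cH:5]1.Fc1ccccc1C[CH:8]=[O:4]>>CO[C@@:1]12O[C@@H:2]([CH:7]=[CH:5]1)[C@H:8](Cc1ccccc1F)[O:4]2`: C2-C8 forms between the unsubstituted ring carbon next to the ring oxygen and the aldehyde carbon, and C1-O4 forms between the ring carbon that carries the methoxy group and the aldehyde oxygen. C2 and C1 are the two ends of the diene, and C8 and O4 are the two ends of the carbon-oxygen double bond. No connection between atoms is lost. C8-O4 drops to a single bond, C2-C7 and C5-C1 drop to single bonds, and C7-C5 rises to a double bond.

What kind of step is this? The step drawn here, read from left to right, is a hetero-Diels-Alder reaction of a diene with a heterodienophile.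

Where does the path pass between the two sides? The saddle point was located at B3LYP-D3(BJ)/def2-SVP, and the minima on both sides were optimised at that same level. At the saddle point the reacting atoms form a ring of six atoms, and the shape is exo. Every other level in this text is a single point on these structures.

How high is the saddle point, and how far apart do the two sides lie? Unless something else is named, an energy here is an electronic energy at B3LYP-D3(BJ)/def2-SVP in the gas phase and a barrier is counted from the separated molecules. The step costs a 9.5 kcal/mol barrier above the separated molecules, in electronic energy at B3LYP-D3(BJ)/def2-SVP in the gas phase. Between reactants and product the calculation finds a reaction energy of -4.5 kcal/mol between the separate, relaxed molecules of the two sides, in electronic energy at B3LYP-D3(BJ)/def2-SVP in the gas phase.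

What do the same structures give at a second level? Single points there yield a 10.5 kcal/mol barrier above the separated molecules, in electronic energy at PBE0-D3(BJ)/def2-TZVP//B3LYP-D3(BJ)/def2-SVP in the gas phase. For the reaction itself, the same single points yield a reaction energy of -7.0 kcal/mol between the separate, relaxed molecules of the two sides, in electronic energy at PBE0-D3(BJ)/def2-TZVP//B3LYP-D3(BJ)/def2-SVP in the gas phase.

And at a third level, with the structures unchanged once again? Here the step comes out with a 12.6 kcal/mol barrier above the separated molecules, in electronic energy at ωB97M-V/def2-TZVP//B3LYP-D3(BJ)/def2-SVP in the gas phase. The two sides of the reaction stand at a reaction energy of -8.0 kcal/mol between the separate, relaxed molecules of the two sides, in electronic energy at ωB97M-V/def2-TZVP//B3LYP-D3(BJ)/def2-SVP in the gas phase.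

How far does this third barrier lie from the one at the level of the optimisation? In electronic energy in the gas phase, the change from B3LYP-D3(BJ)/def2-SVP to ωB97M-V/def2-TZVP//B3LYP-D3(BJ)/def2-SVP raises the barrier, counted from the separated molecules, by 3.1 kcal/mol.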